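Question: for the reaction `Cl[C:3]([CH:4]=[C:8]=[O:1])=[O:7].CCOC[CH:2]=[O:6]>>CCOC[C@@H:2]1[O:7][C:3](Cl)=[CH:4][C:8](=[O:1])[O:6]1`, how far along its path does the saddle point lie, and where does that place this step among the others of its class?

Two bonds form, O7-C2 and C8-O6. O7-C3, C4-C8 and C2-O6 each drop to a single bond, and C3-C4 rises to a double bond. No bond breaks in this step.

One partner, `Cl[C:3]([CH:4]=[C:8]=[O:1])=[O:7]`, is a ketene. Its C8 carries O1 and is double-bonded to C4, a carbon with one hydrogen. C4 also bears an acid chloride group, whose carbon C3 holds O7 by a double bond and carries a chlorine atom. The other partner, `CCOC[CH:2]=[O:6]`, is ethoxyacetaldehyde. Its C2 is double-bonded to O6 and carries one hydrogen and a methylene group, and that methylene group bears the ethoxy group. The product is `CCOC[C@@H:2]1[O:7][C:3](Cl)=[CH:4][C:8](=[O:1])[O:6]1`.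

As drawn, from left to right, this step is a [4+2] cycloaddition of an alpha-oxoketene with a carbonyl compound to a 1,3-dioxin-4-one.

Read along the ketene partner, the atoms O7, C3, C4 and C8 make a run of four, and the aldehyde supplies the pair C2 and O6. The oxygen of the acid chloride group attaches to the aldehyde carbon, and the aldehyde oxygen attaches to the ketene carbon. The product thus has a six-membered ring, which runs C2, O7, C3, C4, C8, O6 and back to C2.

The groups at these atoms stay where they were. In the product, C3 still carries the chlorine atom and now lies in the ring's carbon-carbon double bond, whose other end, C4, still has its hydrogen. C8 stands between C4 and O6 and is drawn with O1 as a carbonyl oxygen. C2 stands between the two ring oxygens O7 and O6, with its hydrogen and the ethoxymethyl side chain, and it is the one stereocentre as drawn. The ethoxy group sits one carbon away from C2, and none of its bonds is among those that change.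

Energies are electronic, at B3LYP-D3(BJ)/def2-SVP in the gas phase, counted from the complex of the two partners; how far a bond has come means the share made of its change in Wiberg bond order between the path's two ends.

The barrier comes to 8.2 kcal/mol, the reaction energy to -13.5 kcal/mol.

The saddle point in numbers: O7-C2 2.19 Å (bond order 0.17) and C8-O6 1.82 Å (bond order 0.41).

The 136 steps of its class, computed alike, have a median of 24% for how far the two forming bonds have come at the saddle point, and eight of ten lie between 19% and 32%; here it is 30% on the mean: this step lies inside that span.

Of these steps the half with a reaction energy of -22.6 kcal/mol or under has its saddle points at a median of 22%, the other half at 27%: in this class the bonds have come less far at the saddle points of the more downhill steps; this step is of the less downhill half.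

Three classes computed alike, in the order of their median reaction energies, each with that median and with the median of how far the bonds have come at its saddle points: 169 steps of the kind a retro-Diels-Alder loss of carbon dioxide from the bicyclic adduct of a 2-pyrone and an alkyne: -53.1 kcal/mol, 39%; this step's own class, 136 steps: -22.6 kcal/mol, 24%; 218 steps of the kind a [1,5]-sigmatropic shift of a silyl group around a cyclopentadiene ring: +1.8 kcal/mol, 51%.

On a next step of this step's class allow for 8 points to either side of the class's median: eight of ten or more of its steps lie within that; less far the more downhill that next step is.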